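`C/[CH:9]=[CH:7]/[CH2:3][O:8]/[CH:1]=[CH:2]/C#N`

Six atoms carry every change of this step: C1, C2, C9, C7, C3 and O8, and at the saddle point they form a ring of six atoms in the boat shape. The reactant `C/[CH:9]=[CH:7]/[CH2:3][O:8]/[CH:1]=[CH:2]/C#N` links these atoms as an open chain. O8 joins the methylene carbon C3 to the vinyl carbon C1. C1 is doubly bonded to C2, which bears the cyano group. C3 is attached to C7, which is doubly bonded to C9, the carbon with the methyl group. The chain ends C2 and C9 are unbonded in the reactant. In the product `C[C@@H:9]([CH:7]=[CH2:3])[C@H:2](C#N)[CH:1]=[O:8]` the bond C2-C9 forms and O8-C3 breaks. C1-O8 rises to a double bond, which gives the aldehyde, and C3-C7 rises to a double bond, which gives the terminal vinyl group. C2-C1 drops to a single bond, and C7-C9 drops to a single bond. C2 and C9 become neighbouring stereocentres.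

How high is the barrier of this rearrangement, and how much does the number depend on the level at which the energy is evaluated? The convention comes before any energy: the level is B3LYP-D3(BJ)/def2-SVP in the gas phase and the energies are given in electronic energy, unless something else is named; a barrier is counted from the reactant at its lowest located minimum. The saddle point and the minima on both sides were optimised at that level, and every other level enters as a single point on those structures.

The shifts are taken with the two levels of one family next to each other. As the calculation finds, going from B3LYP-D3(BJ)/def2-SVP to M06-2X/6-31G(d)//B3LYP-D3(BJ)/def2-SVP, in electronic energy in the gas phase, raises the barrier, counted from the reactant at its lowest located minimum, by 9.4 kcal/mol. With the other basis set of that family, going from B3LYP-D3(BJ)/def2-SVP to M06-2X/6-311+G(d,p)//B3LYP-D3(BJ)/def2-SVP, in electronic energy in the gas phase, raises the barrier, counted from the reactant at its lowest located minimum, by 7.3 kcal/mol. For the remaining level, going from B3LYP-D3(BJ)/def2-SVP to PBE0-D3(BJ)/def2-TZVP//B3LYP-D3(BJ)/def2-SVP, in electronic energy in the gas phase, raises the barrier, counted from the reactant at its lowest located minimum, by 2.7 kcal/mol.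

What are the barriers themselves? The starting value is a 28.0 kcal/mol barrier in electronic energy above the reactant at its lowest located minimum at B3LYP-D3(BJ)/def2-SVP in the gas phase. The single point next in line yields a 37.4 kcal/mol barrier in electronic energy above the reactant at its lowest located minimum at M06-2X/6-31G(d)//B3LYP-D3(BJ)/def2-SVP in the gas phase. Its companion yields a 35.3 kcal/mol barrier in electronic energy above the reactant at its lowest located minimum at M06-2X/6-311+G(d,p)//B3LYP-D3(BJ)/def2-SVP in the gas phase. The list of barriers closes with a 30.7 kcal/mol barrier in electronic energy above the reactant at its lowest located minimum at PBE0-D3(BJ)/def2-TZVP//B3LYP-D3(BJ)/def2-SVP in the gas phase.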